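The open-chain reactant `[CH2:3]=[CH:7]/[CH:6]=[CH:4]\[CH:8]=[CH:5]\c1ccc(C)cc1` is a triene with a para-methylphenyl group on one end. C5 carries that aryl ring and one hydrogen, while the other end, C3, is an unsubstituted methylene carbon. Between them run C8, C4, C6 and C7, and the middle double bond is drawn with its two vinyl arms on the same side. In the product `Cc1ccc([C@@H:5]2[CH:8]=[CH:4][CH:6]=[CH:7][CH2:3]2)cc1` the new bond C3-C5 closes a six-membered ring. C3-C7, C6-C4 and C8-C5 each drop to a single bond, whereas C7-C6 and C4-C8 each rise to a double bond. C5 becomes a saturated stereocentre that still bears the aryl group.

From the structures alone, the forecaster reasoned that the aryl ring conjugates with the triene and should stabilise the open form. It reasoned that this conjugation would be lost once C5 is saturated, so the closure should release less energy than that of an unsubstituted triene. The trade of a pi bond for a sigma bond was still expected to leave the step downhill. For the barrier, the forecaster thought that the aryl group could still interact with the developing character at C5 and should add only a small amount. The forecaster assumed that the lowest minimum of the reactant would be an extended conformer, so that folding the chain should add a further cost to the barrier.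

Any quoted height needs a convention: energies are given in electronic energy at ωB97M-V/def2-TZVP//B3LYP-D3(BJ)/def2-SVP in the gas phase, unless something else is named, and a barrier is counted from the reactant at its lowest located minimum. For the closure of this triene the calculation gives a barrier in electronic energy above the reactant at its lowest located minimum at ωB97M-V/def2-TZVP//B3LYP-D3(BJ)/def2-SVP in the gas phase that comes to 29.4 kcal/mol. The blind forecast of 33.0 kcal/mol for the barrier in electronic energy above the reactant at its lowest located minimum at ωB97M-V/def2-TZVP//B3LYP-D3(BJ)/def2-SVP in the gas phase was 3.6 kcal/mol too high. On the energy balance of the two sides, the blind forecast of -12.0 kcal/mol for the reaction energy in electronic energy between the separate, relaxed molecules of the two sides at ωB97M-V/def2-TZVP//B3LYP-D3(BJ)/def2-SVP in the gas phase was 3.3 kcal/mol too high.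

The same saddle point can be quoted in other kinds of energy. With the vibrational ground state included, going from electronic energy to electronic energy with zero-point energy at B3LYP-D3(BJ)/def2-SVP in the gas phase moves the barrier, counted from the reactant at its lowest located minimum, by 0.3 kcal/mol, which counts as about the same. The thermal terms then lead to a barrier in enthalpy above the reactant at its lowest located minimum at ωB97M-V/def2-TZVP//B3LYP-D3(BJ)/def2-SVP in the gas phase that comes to 28.4 kcal/mol. Adding the entropy term yields a barrier in free energy (harmonic, 1 atm) above the reactant at its lowest located minimum at ωB97M-V/def2-TZVP//B3LYP-D3(BJ)/def2-SVP in the gas phase that comes to 29.6 kcal/mol. In the treatment of low modes after Grimme, the entropy of each vibration is placed between that of a harmonic oscillator and that of a free rotor, closer to the rotor the softer the vibration is, while zero-point energy and enthalpy stay harmonic. Under that treatment, going from electronic energy to free energy (low modes after Grimme, 1 atm) at B3LYP-D3(BJ)/def2-SVP in the gas phase moves the barrier, counted from the reactant at its lowest located minimum, by 0.4 kcal/mol, which counts as about the same. Changing the standard state of the harmonic value leaves a barrier in free energy (harmonic, 1 M) above the reactant at its lowest located minimum at ωB97M-V/def2-TZVP//B3LYP-D3(BJ)/def2-SVP in the gas phase that comes to 29.6 kcal/mol.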